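The bonds to make in `C[C:3]([CH:2]=[CH2:7])=[CH2:6].c1ccc([CH:4]=[S:8])cc1>>C[C:3]1=[CH:2][CH2:7][C@H:4](c2ccccc2)[S:8][CH2:6]1` are C7-C4 and C6-S8, and with them a ring of six closes. C4-S8 drops to a single bond, as do C7-C2 and C3-C6, while C2-C3 rises to a double bond. That drawing is the methyl member, with the diene `[CH2:7]=[CH:2][C:3](=[CH2:6])C` and the partner `[S:8]=[CH:4]c1ccccc1`. For the formyl member I keep the same partner and swap the methyl group on C3 for a formyl group, which gives the diene `C=CC(=C)C=O`. The phenyl group on C4 stays put, and so does everything else on the two drawings.

Where does the swap sit? C3 takes on neither new bond itself, but it is bonded directly to C6, one end of the new C6-S8 bond. C7, the other end of the diene, lies two bonds away from C3, through C2. Any chemist planning this ring closure now has three plain questions. How high is the barrier with each group? Which of the two new bonds has come further at the transition state? And how evenly do they change?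

Start with the barrier. The level is ωB97M-V/def2-TZVP//B3LYP-D3(BJ)/def2-SVP in the gas phase, the energies are given in electronic energy and a barrier is counted from the separated molecules, unless something else is named. In the calculation, going from the formyl member to the methyl member raises the barrier in electronic energy above the separated molecules at ωB97M-V/def2-TZVP//B3LYP-D3(BJ)/def2-SVP in the gas phase by 3.3 kcal/mol, from 6.9 kcal/mol to 10.2 kcal/mol. For the method behind the geometries, the barrier in electronic energy above the separated molecules at B3LYP-D3(BJ)/def2-SVP in the gas phase for the methyl member, 4.6 kcal/mol, is higher than that for the formyl member, 0.6 kcal/mol.

Now the transition states, read bond by bond. The bond orders are of Wiberg's kind, in the IAO basis and the charges are IAO charges, at B3LYP-D3(BJ)/def2-SVP. Take the methyl member: the transition state of the methyl member is early, and the two forming bonds have made 35% of their change in bond order on average at the transition state of the methyl member. Turn to the formyl member: the transition state of the formyl member is central, and the two forming bonds have made 40% of their change in bond order on average at the transition state of the formyl member.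

The bond to ask about now is C6-S8, on the carbon bonded to C3. How does it stand against C7-C4? In the optimised formyl structure, C6-S8 is further along than C7-C4 at the transition state of the formyl member. Setting the two members side by side for evenness, the synchronicity at the transition state of the formyl member, 0.67, is smaller than that at the transition state of the methyl member, 0.92.

Charges next, atom by atom. The two members are about the same in the charge on C6 and the charge on C4, all at the transition state. At the other end of the diene the computed structures show C7 with a charge of -0.25 e at the transition state of the methyl member and C7 with a charge of -0.27 e at the transition state of the formyl member.

Where does the step end once the ring is closed? Here the reaction energy in electronic energy between the separate, relaxed molecules of the two sides at ωB97M-V/def2-TZVP//B3LYP-D3(BJ)/def2-SVP in the gas phase for the methyl member, -39.9 kcal/mol, is higher than that for the formyl member, -44.3 kcal/mol.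

That leaves S8, the atom taking the new bond to C6. In the computed saddle points, the charge on S8 at the transition state of the formyl member, 0.01 e, is more positive than that at the transition state of the methyl member, -0.06 e. Does the charge on S8 go along with the barrier in this pair?

In this pair the lower barrier in electronic energy above the separated molecules at ωB97M-V/def2-TZVP//B3LYP-D3(BJ)/def2-SVP in the gas phase goes with the more positive charge on S8 at the transition state.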